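I begin with the bonds in `c1(c(Cl)cc(Cl)c(N(C[CH:3]=[CH2:5])C(c2cc(cc(c2O)Br)Cl)=O)[c:6]1)C(c1ccc(Cl)cc1)=O>>c1cc(ccc1C(=O)c1[c:6]2c(N(C[C@@H:3]2[CH2:5])C(=O)c2cc(Cl)cc(Br)c2O)c(Cl)cc1Cl)Cl`. C3-C6 forms. No bond breaks as drawn. C5-C3 falls to a single bond.

Now the neighbours. C6 is the radical carbon of the ring that bears two chlorines. On one side of it sits the ring carbon with the amide nitrogen. On the other sits the ring carbon with the chlorophenyl ketone group. The nitrogen also holds the allyl group. C3 is the inner alkene carbon of that group, and C5 is its terminal methylene. In the product, C5 carries the radical and C3 is a stereocentre. In kind, the step is a five-membered ring closure by an aryl radical on an allyl group.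

I have two open questions about the geometry. How close do C3 and C6 come at the saddle point? How much does the alkene bond stretch there? I take the reactant as my reference, and it has a C5-C3 separation of 1.32 Å at the reactant end of the path. The saddle point gives me C3-C6 measuring 2.31 Å at the transition state, with a C5-C3 distance of 1.35 Å in the transition state. I set the product beside these, with a C3-C6 separation of 1.53 Å at the end of the path and C5-C3 measuring 1.48 Å at the product end.

Now I turn to energies, and I fix how to read them: numbers mean gas-phase electronic energy, measured from the minimum on the reactant side. A neural network potential named OrbMol v2 yielded both energies and geometries. How high is the climb? The calculation yields a barrier of 2.7 kcal/mol. And what about the product side? I write down a reaction energy of -31.7 kcal/mol from start to end of the path. The barrier comes from one starting conformer. The potential was fitted to ωB97M-V with def2-TZVPD.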